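Good morning, and let us start from the drawing, which you can read with me: `C[N+:5](=[CH2:4])[N-:6]C(=O)C(F)(F)F.[CH:1]#[CH:9]>>C[N:5]1[CH2:4][CH:1]=[CH:9][N:6]1C(=O)C(F)(F)F`. What sits at the reacting atoms? In `[CH2:4]=[N+:5](C)[N-:6]C(=O)C(F)(F)F` you find C4, a methylene end with two hydrogens and no other group. C4 is double-bonded to N5. N5 carries the formal plus charge and a methyl group. Next to it stands N6, with the formal minus charge, and N6 bears a carbonyl group whose carbon holds a trifluoromethyl group. And the other molecule, `[CH:1]#[CH:9]`? There C1 and C9 each hold one hydrogen and no other group, and a triple bond joins them.

The step drawn here, read from left to right, is a 1,3-dipolar cycloaddition of an azomethine imine to an alkyne.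

Now take the drawing apart, bond by bond. Which atoms gain a new partner? Look at the two ends of the chain C4, N5, N6: C4 and N6 are the atoms that link up with the alkyne. C4-C1 forms, a new bond between the methylene carbon and one alkyne carbon. N6-C9 forms, a new bond between the nitrogen with the carbonyl group and the other alkyne carbon. That makes two bonds that form, and no bond breaks outright. What happens to the multiple bonds? C4-N5 drops to a single bond. C1-C9 is triple on the left of the arrow and double on the right. The bond between the two nitrogens is drawn single on both sides.

Now read the result: `C[N:5]1[CH2:4][CH:1]=[CH:9][N:6]1C(=O)C(F)(F)F`. This product holds a five-membered ring. Walk round it with me: N5, C4, C1, C9, N6, and back to N5. Where have the groups gone? N5 still bears its methyl group, and N6 still bears the carbonyl group with the trifluoromethyl group on it. C4 keeps its two hydrogens, and C1 and C9 keep one each. And the formal charges? The plus on N5 and the minus on N6 are gone, and the product is drawn with no charge on any atom.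

Counted from the complex of the two partners, the energies are electronic, at B3LYP-D3(BJ)/def2-SVP in the gas phase; how far a bond has come is measured by the share made of its change in Wiberg bond order from end to end of the path. This step's barrier is 12.2 kcal/mol and its reaction energy -55.3 kcal/mol. At the saddle point C4-C1 measures 2.12 Å (bond order 0.37) and N6-C9 measures 2.41 Å (bond order 0.21). There the two forming bonds have come 28% of their way on the mean; in its class, 57 steps computed alike, the median is 24% and eight of ten lie between 23% and 26%: this step lies over the upper end of that span. Up to a reaction energy of -58.7 kcal/mol, their median, these steps make up the more downhill half, with saddle points at a median of 24%; the other half at 25%: in this class the two halves do not part clearly; this step is of the less downhill half. Three classes, computed alike and ordered by their median reaction energies, each with that median and, behind it, the median of how far the bonds have come at its saddle points: this step's own class, 57 steps: -58.7 kcal/mol, 24%; 174 steps of the kind a 6 pi electrocyclic ring closure: -22.7 kcal/mol, 40%; 42 steps of the kind a Chugaev elimination: +2.6 kcal/mol, 45%.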